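The forecaster could see the two drawn structures, the bonds that change, the method and the medium; it could see no energy, no distance and no bond order from the calculation. The open chain `C/[C:6](O)=[N:2]\[C:4](N)=[CH:3]\C` carries a hydroxyl group and a methyl group on C6, an amino group on C4 and a methyl group on C3. N2 joins C6 to C4, and C4 is joined to C3, so the four labelled atoms form one continuous chain with a double bond at each end of it. In `C[C:6]1(O)[N:2]=[C:4](N)[CH:3]1C` the same four atoms make a ring. C6-C3 forms as the one new bond. C6-N2 drops to a single bond, C4-C3 drops to a single bond, and C4-N2 rises to a double bond. Nothing is cleaved, and the reacting atoms at the saddle point form a ring of four.

From these structures the forecaster reasoned that closing a four-atom pi system to a four-membered ring should be intrinsically difficult. It reasoned that the two ends would have to twist for their orbital lobes to overlap across the ring. The open chain was expected to give up its conjugation on closure, so the step should cost energy and the barrier should stand above that cost. The forecaster thought that the hydroxyl and amino groups would stabilise the open form by donation toward the imine nitrogen, which should add to the barrier; it was mistaken about the direction for the amino group, which in the open chain donates toward C3. The two methyl groups on the approaching ends were expected to make the approach unfavourable as well. The forecaster held that no stabilising interaction would be on offer at the saddle point to offset these costs. Because the step should be energy-consuming, the forecaster expected a late transition state with the new bond already contracted but still beyond a normal single-bond length.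

The geometry comes before the energy. The calculation locates a saddle point with a single imaginary frequency of 384i cm-1, and the path runs in one stage. It gives C6-C3 measuring 2.14 Å at the transition state, against C6-C3 measuring 1.59 Å at the product end of the path. How far the electrons have moved needs a convention: charges are IAO charges and bond orders are Wiberg bond orders in the IAO basis, at B3LYP-D3(BJ)/def2-SVP. For the new bond the calculation gives a C6-C3 bond order of 0.46 at the transition state, and C6-C3 has made 47% of its change in bond order. The three bonds of the old chain stand at a C4-C3 bond order of 1.24, a C4-N2 bond order of 1.42 and a C6-N2 bond order of 1.24. The two ends that join carry, in the open chain, a charge of -0.27 e on C3 at the reactant end of the path and a charge of 0.38 e on C6. At the saddle point the calculation finds a charge of -0.29 e on C3 at the transition state and a charge of 0.38 e on C6.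

The question of height remains, and for it what follows is electronic energy at ωB97M-V/def2-TZVP on geometries from B3LYP-D3(BJ)/def2-SVP in the gas phase wherever nothing else is named, with each barrier counted from the minimum at the reactant end of the path. The calculation gives a barrier of 31.3 kcal/mol in electronic energy above the minimum at the reactant end of the path at ωB97M-V/def2-TZVP//B3LYP-D3(BJ)/def2-SVP in the gas phase. For the balance between chain and ring it gives a reaction energy of 5.1 kcal/mol in electronic energy between the minima at the two ends of the path at ωB97M-V/def2-TZVP//B3LYP-D3(BJ)/def2-SVP in the gas phase.

The guesses can now be taken one by one. On the distance between the closing ends, the blind forecast of 2.15 Å for C6-C3 at the transition state came out 0.01 Å too long, which counts as a hit. On the place of the saddle point along the path, the blind forecast that the transition state would be late does not hold: the transition state is central. On the height, the blind forecast of 42.0 kcal/mol for the barrier in electronic energy above the minimum at the reactant end of the path at ωB97M-V/def2-TZVP//B3LYP-D3(BJ)/def2-SVP in the gas phase came out 10.7 kcal/mol too high.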